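Look first at what sits on the reacting atoms. In `C[Si](C)(C)[N:1]=[N+:6]=[N-:2]` the chain of three nitrogens carries a trimethylsilyl group on N1, N6 in the middle bears the formal plus charge, and N2 at the open end bears the formal minus charge and no group at all. In `CCOC[C:7]#[CH:9]` the triple bond runs between C7 and C9. C7 carries the ethoxymethyl branch, and C9 carries a hydrogen and nothing else.

What can you draw from these two molecules? Each end of the nitrogen chain takes one carbon of the triple bond, and a ring of five atoms closes: N1, N6, N2, C9 and C7. There are two ways to pair the ends. Here is the one with the substituted carbon at the substituted nitrogen: `C[Si](C)(C)[N:1]=[N+:6]=[N-:2].CCOC[C:7]#[CH:9]>>CCOC[c:7]1[n:1]([Si](C)(C)C)[n:6][n:2][cH:9]1`. Call this the first path. In it N1-C7 forms and N2-C9 forms, and the product is `CCOC[c:7]1[cH:9][n:2][n:6][n:1]1[Si](C)(C)C`, with the silyl-bearing N1 right beside the branch-bearing C7. Now swap the pairing, and you have the substituted carbon at the terminal nitrogen. Call this the second path. Here N1-C9 forms and N2-C7 forms, and the product is `CCOC[c:7]1[cH:9][n:1]([Si](C)(C)C)[n:6][n:2]1`, with the silyl group beside the ring hydrogen on C9 and the branch beside the bare N2. Both rings hold the same atoms, and the two groups differ in the neighbours they get.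

Which pairing should have the lower barrier? The forecaster mistook N2 for the electron-rich end of the chain and N1 for the electron-poor end, whereas in an azide the electron-rich end is the substituted nitrogen, here N1. It thought that C9 would be somewhat the more electrophilic carbon of the triple bond. On that mistaken picture of the chain, the matching should favour the first path, but the forecaster judged that the polarization of the alkyne would be small. The forecaster thought that the trimethylsilyl group would be the decisive factor. On the first path it expected the branch to come directly next to the silyl group, at a cost in energy. On the second path it expected only the hydrogen on C9 near the silyl group. The forecaster reasoned that the long silicon-nitrogen bond would keep the methyls somewhat back. The forecaster expected that the second path would lie below the first, and it guessed a figure for the gap.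

Unless the sentence names something else, read every energy as electronic energy at ωB97M-V/def2-TZVP on geometries from B3LYP-D3(BJ)/def2-SVP in the gas phase and every barrier as measured from the separated molecules. The blind forecast that the substituted carbon at terminal nitrogen path would have the lower barrier does not hold: the barrier in electronic energy above the separated molecules at ωB97M-V/def2-TZVP//B3LYP-D3(BJ)/def2-SVP in the gas phase on the substituted carbon at substituted nitrogen path, 20.3 kcal/mol, is lower than that on the substituted carbon at terminal nitrogen path, 21.6 kcal/mol.

How wide is the gap between the two? The barrier in electronic energy above the separated molecules at ωB97M-V/def2-TZVP//B3LYP-D3(BJ)/def2-SVP in the gas phase of the substituted carbon at terminal nitrogen path lies 1.3 kcal/mol above that of the substituted carbon at substituted nitrogen path. In the calculation, the substituted carbon at substituted nitrogen path is favoured over the substituted carbon at terminal nitrogen path, of the paths computed. As to the size of the gap, the blind forecast of 1.5 kcal/mol for the gap by which the substituted carbon at terminal nitrogen path would lie below the other, both barriers taken in electronic energy above the separated molecules at ωB97M-V/def2-TZVP//B3LYP-D3(BJ)/def2-SVP in the gas phase, came out 2.8 kcal/mol too large.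

Now walk to the saddle points themselves. Each holds a ring of five reacting atoms. For what comes next, the charges are IAO charges and the bond orders are of Wiberg's kind, in the IAO basis, at B3LYP-D3(BJ)/def2-SVP. Where do the two saddle points stand along their paths? The transition state is early in both paths. And how do the two new bonds share the work? N2-C9 and N1-C7 are about equally far along at the transition state of the substituted carbon at substituted nitrogen path. Turn to the other pairing: N1-C9 and N2-C7 are about equally far along at the transition state of the substituted carbon at terminal nitrogen path. Set the two saddle points side by side, and the two paths are about the same in the mean share of their change in bond order that the two forming bonds have made, the charge on N1, the charge on N2 and the synchronicity, all at the transition state.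

Where, then, can you see a difference? Look at the two carbons of the former triple bond. The calculation places -0.04 e on C7 at the transition state of the substituted carbon at substituted nitrogen path, beside -0.23 e on C9. The other pairing carries -0.06 e on C7 at the transition state of the substituted carbon at terminal nitrogen path, beside -0.20 e on C9.

And what about the two products? The reaction energy in electronic energy between the separate, relaxed molecules of the two sides at ωB97M-V/def2-TZVP//B3LYP-D3(BJ)/def2-SVP in the gas phase on the substituted carbon at substituted nitrogen path, -70.2 kcal/mol, is lower than that on the substituted carbon at terminal nitrogen path, -68.1 kcal/mol. Finally, set a second pair of barriers beside the first: the barrier in electronic energy above the separated molecules at B3LYP-D3(BJ)/def2-SVP in the gas phase on the substituted carbon at terminal nitrogen path, 16.0 kcal/mol, is higher than that on the substituted carbon at substituted nitrogen path, 12.7 kcal/mol.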